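One bond has to be made in `O=C(c1cn[c:4]([N:2]=[N+:6]=[N-:9])[n:3]c1)C(F)(F)F>>O=C(c1cn[c:4]2[n:2][n:6][n:9][n:3]2c1)C(F)(F)F`, N3-N9, and none has to be broken outright: the change at the remaining bonds is one of order, at C4-N2 and at N6-N9. Everything happens within one molecule, and nothing enters or leaves. The reactant is a pyrimidine ring with two substituents. An azide chain stands on C4, and a trifluoroacetyl group stands on the ring carbon opposite C4. C4 lies between two ring nitrogens, and one of them is N3. The other nitrogen is related to N3 by the symmetry of the drawn ring, and closure there gives the same product as drawn; the labels mark one of the two. The chain runs from C4 through N2 and N6 to N9, and as drawn N6 bears a formal positive charge and N9 a formal negative one. N2 and N3 are both bonded to C4, so the chain and the ring nitrogen are neighbours across one carbon. Closing the chain means joining its terminal atom, N9, to N3.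

The drawn product is a fused bicycle: a five-membered ring of four nitrogens and one carbon shares an edge with the six-membered ring. The shared edge runs between C4 and N3, and the atoms of the new ring, in sequence, are C4, N2, N6, N9 and N3. N3 has two ring neighbours in the reactant and three in the product, where it is a bridgehead nitrogen. The formal charges of the azide are absent from the drawn product, and the trifluoroacetyl group appears unchanged on both sides. What does this closure cost? The drawings alone cannot say.

Energies are electronic, at B3LYP-D3(BJ)/def2-SVP; the barrier is counted from the minimum at the reactant end of the path; each number in a solvent rests on single points at the gas-phase geometries and is set against the gas phase; 0.5 kcal/mol or less counts as about the same. The closure of the chain onto N3 carries a barrier of 25.2 kcal/mol in the gas phase in the calculation. In the conductor-like model acetonitrile lowers the barrier by 1.6 kcal/mol and toluene lowers it by 0.8 kcal/mol. In SMD acetonitrile lowers the barrier by 2.6 kcal/mol and toluene lowers it by 1.4 kcal/mol. Between the conductor-like model and SMD the barrier differs most for acetonitrile: by 1.0 kcal/mol, SMD's being the lower. By charge is meant the IAO charge. The labelled atoms are C4, the ring carbon bearing the azide; N3, the ring nitrogen beside it; and N2, N6 and N9, the azide chain counted outward from C4; at them N3-N9 forms, C4-N2 gains double-bond character and N6-N9 falls in bond order. Signs aside, the labelled atoms bear 0.41 e less charge at the transition state than at the reactant end of the path. In every 100 steps computed alike whose labelled atoms bear over 0.10 e less charge, signs aside, at the transition state, acetonitrile in the conductor-like model lowers the barrier in 31, raises it in 32 and leaves it about the same in 37: this step belongs to the 31 with the lower barrier; in SMD acetonitrile lowers this step's barrier.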